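Notes to self on `C[C@@H]1[C@H]([OH:8])[CH:5]=[CH:3][CH2:1]1>>C[C@@H]1[C@@H]2[O:8][C@@H:5]2[CH:3]=[CH:1]1.[H][H]`. Start with what is drawn. The reactant `C[C@H]1[CH2:1][CH:3]=[CH:5][C@H]1[OH:8]` is a five-membered carbon ring with one double bond, C3-C5. C5 sits next to the carbinol carbon, which carries the hydroxyl group O8-H8. On the other side of the alkene, C3 is joined to the methylene carbon C1, which holds H1. The ring carbon between C1 and the carbinol carbon bears a methyl group; it takes no part in the bond changes.

Now the bookkeeping. C1-H1 breaks and O8-H8 breaks, and the two hydrogens leave as `[H][H]` through the new bond H1-H8. O8 closes onto C5, so C5-O8 forms and a three-membered ring with oxygen is fused onto the carbocycle. C3-C5 drops to a single bond and C1-C3 rises to a double bond. The product is `C[C@H]1[CH:1]=[CH:3][C@H:5]2[O:8][C@@H]12`. At the saddle point the reacting atoms form a ring of six atoms: H1, C1, C3, C5, O8, H8.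

The saddle point and the minima on both sides were optimised at B3LYP-D3(BJ)/def2-SVP; the other two levels are single points on those geometries. Questions to keep open: what does going to each of the other levels do to the barrier, and how high is the barrier at each level?

Convention for everything below: energies are given in electronic energy at B3LYP-D3(BJ)/def2-SVP in the gas phase, unless something else is named, and a barrier is counted from the minimum at the reactant end of the path.

Shifts come ahead of the absolute values. For the M06-2X single points, set against B3LYP-D3(BJ)/def2-SVP, M06-2X/def2-TZVP//B3LYP-D3(BJ)/def2-SVP raises the barrier, counted from the minimum at the reactant end of the path, by 11.6 kcal/mol, both in electronic energy in the gas phase. For the ωB97M-V single points, set against B3LYP-D3(BJ)/def2-SVP, ωB97M-V/def2-TZVP//B3LYP-D3(BJ)/def2-SVP raises the barrier, counted from the minimum at the reactant end of the path, by 8.6 kcal/mol, both in electronic energy in the gas phase.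

Then the barriers themselves, same order of levels: on the geometries optimised at B3LYP-D3(BJ)/def2-SVP, the saddle point's and those of the minima on both sides, the barrier in electronic energy above the minimum at the reactant end of the path in the gas phase comes to 88.1 kcal/mol at B3LYP-D3(BJ)/def2-SVP, 99.7 kcal/mol at M06-2X/def2-TZVP and 96.7 kcal/mol at ωB97M-V/def2-TZVP.

Reaction energies, kept apart from the barriers. At the geometry's own level the calculation gives a reaction energy in electronic energy between the minima at the two ends of the path at B3LYP-D3(BJ)/def2-SVP in the gas phase that comes to 46.5 kcal/mol. The next level has a reaction energy in electronic energy between the minima at the two ends of the path at M06-2X/def2-TZVP//B3LYP-D3(BJ)/def2-SVP in the gas phase that comes to 44.5 kcal/mol. The remaining one comes out with a reaction energy in electronic energy between the minima at the two ends of the path at ωB97M-V/def2-TZVP//B3LYP-D3(BJ)/def2-SVP in the gas phase that comes to 45.9 kcal/mol.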